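How high is the barrier of this step at each of four levels of theory, and how far do those levels stand apart for this one saddle point?

In `N#Cc1cccc([C:8]#[N+:7][CH2-:4])c1`, C8 carries a benzene ring, and a second cyano group sits meta to C8 on that ring. C8 is triply bonded to N7, which bears a formal positive charge. N7 in turn carries the methylene end C4, which bears a formal negative charge. In `CCC[C:1]#[N:2]`, C1 carries a propyl group and is triply bonded to N2. The right-hand side of the step is `CCC[C:1]1=[N:2][CH2:4][N:7]=[C:8]1c1cccc(C#N)c1`.

The step drawn here, read from left to right, is a 1,3-dipolar cycloaddition of a nitrile ylide to a cyano group.

Two bonds form, C8-C1 and C4-N2. Read round the product ring, which has five members, C1 is bonded to N2, N2 to C4, C4 to N7, N7 to C8, and C8 back to C1. The propyl group stays on C1 and the benzene ring stays on C8. The meta cyano group is drawn alike on both sides.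

The saddle point and the minima on both sides were optimised at B3LYP-D3(BJ)/def2-SVP, and every other level here is a single point on those geometries. That leaves three open questions. How high is the barrier at the geometry's own level? What do the other levels give? How far does each of them stand from the first number?

Unless the sentence names something else, read every energy as electronic energy at B3LYP-D3(BJ)/def2-SVP in the gas phase and every barrier as measured from the separated molecules. For the saddle point of this step, the calculation arrives at a barrier of 5.8 kcal/mol above the separated molecules, in electronic energy at B3LYP-D3(BJ)/def2-SVP in the gas phase. The other levels are taken in this order: B3LYP/6-31G(d), M06-2X/def2-TZVP, ωB97X-D/6-311+G(d,p). The first single point brings a barrier of 10.5 kcal/mol above the separated molecules, in electronic energy at B3LYP/6-31G(d)//B3LYP-D3(BJ)/def2-SVP in the gas phase. The second yields a barrier of 9.9 kcal/mol above the separated molecules, in electronic energy at M06-2X/def2-TZVP//B3LYP-D3(BJ)/def2-SVP in the gas phase. The third comes to a barrier of 9.1 kcal/mol above the separated molecules, in electronic energy at ωB97X-D/6-311+G(d,p)//B3LYP-D3(BJ)/def2-SVP in the gas phase.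

Now the whole step, from the two separate reactants to the ring product. The geometry's own level yields a -60.0 kcal/mol reaction energy between the separate, relaxed molecules of the two sides, in electronic energy at B3LYP-D3(BJ)/def2-SVP in the gas phase. The first single point brings a -54.7 kcal/mol reaction energy between the separate, relaxed molecules of the two sides, in electronic energy at B3LYP/6-31G(d)//B3LYP-D3(BJ)/def2-SVP in the gas phase. The second yields a -58.4 kcal/mol reaction energy between the separate, relaxed molecules of the two sides, in electronic energy at M06-2X/def2-TZVP//B3LYP-D3(BJ)/def2-SVP in the gas phase. The third comes to a -63.0 kcal/mol reaction energy between the separate, relaxed molecules of the two sides, in electronic energy at ωB97X-D/6-311+G(d,p)//B3LYP-D3(BJ)/def2-SVP in the gas phase.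

That leaves the barriers side by side, level by level, in the order used above. To begin with, set against B3LYP-D3(BJ)/def2-SVP, B3LYP/6-31G(d)//B3LYP-D3(BJ)/def2-SVP raises the barrier, counted from the separated molecules, by 4.7 kcal/mol; both barriers are in electronic energy in the gas phase. Next, set against B3LYP-D3(BJ)/def2-SVP, M06-2X/def2-TZVP//B3LYP-D3(BJ)/def2-SVP raises the barrier, counted from the separated molecules, by 4.1 kcal/mol; both barriers are in electronic energy in the gas phase. Finally, set against B3LYP-D3(BJ)/def2-SVP, ωB97X-D/6-311+G(d,p)//B3LYP-D3(BJ)/def2-SVP raises the barrier, counted from the separated molecules, by 3.3 kcal/mol; both barriers are in electronic energy in the gas phase.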